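Before any number, what do the drawn structures say? The reactant is `C/[C:2](N)=[N:8]/[C:9](O)=[C:7](\C)O`. C2 carries a methyl group and an amino group and is doubly bonded to N8. N8 is singly bonded to C9, which bears a hydroxyl group. C9 is doubly bonded to C7, and C7 holds a methyl group and a hydroxyl group of its own. The four labelled atoms make a chain, with C2 at one end and C7 at the other.

The product is `C[C:2]1(N)[N:8]=[C:9](O)[C:7]1(C)O`. Here C2 and C7 are joined, so a ring has closed, and each of these two carbons has four single bonds. C7-C2 forms. C9-C7 drops to a single bond, C9-N8 rises to a double bond, and C2-N8 drops to a single bond. No bond breaks. At the saddle point the reacting atoms form a ring of four atoms.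

What has to be fixed before an energy means anything? The convention: the level is B3LYP-D3(BJ)/def2-SVP in the gas phase and the energies are given in electronic energy, unless something else is named; a barrier is counted from the minimum at the reactant end of the path. The saddle point and the minima on both sides of it were optimised at that level, and every other level enters as a single point on those geometries.

A sceptic then asks how firmly the barrier of this ring closure is tied to the level that is named with it. What happens when the dispersion term is left off and the basis set is kept? On this point, set against B3LYP-D3(BJ)/def2-SVP, B3LYP/def2-SVP//B3LYP-D3(BJ)/def2-SVP moves the barrier, counted from the minimum at the reactant end of the path, by 0.8 kcal/mol, which counts as about the same, both in electronic energy in the gas phase. What does the next level do, the one that also brings another basis set? For this saddle point, set against B3LYP-D3(BJ)/def2-SVP, M06-2X/def2-TZVP//B3LYP-D3(BJ)/def2-SVP raises the barrier, counted from the minimum at the reactant end of the path, by 3.2 kcal/mol, both in electronic energy in the gas phase. And the remaining level, with that same basis set? In the single points, set against B3LYP-D3(BJ)/def2-SVP, ωB97M-V/def2-TZVP//B3LYP-D3(BJ)/def2-SVP moves the barrier, counted from the minimum at the reactant end of the path, by 0.7 kcal/mol, which counts as about the same, both in electronic energy in the gas phase.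

How high, then, is the climb from the open chain to the saddle point under each name? The optimisation level itself yields a barrier of 43.0 kcal/mol in electronic energy above the minimum at the reactant end of the path at B3LYP-D3(BJ)/def2-SVP in the gas phase. With the dispersion term left off, the computed value is a barrier of 43.8 kcal/mol in electronic energy above the minimum at the reactant end of the path at B3LYP/def2-SVP//B3LYP-D3(BJ)/def2-SVP in the gas phase. The next single point returns a barrier of 46.1 kcal/mol in electronic energy above the minimum at the reactant end of the path at M06-2X/def2-TZVP//B3LYP-D3(BJ)/def2-SVP in the gas phase. The remaining one comes out as a barrier of 43.7 kcal/mol in electronic energy above the minimum at the reactant end of the path at ωB97M-V/def2-TZVP//B3LYP-D3(BJ)/def2-SVP in the gas phase.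

Where does the closed ring lie relative to the open chain? Taken in the same order, the calculation finds a reaction energy of 7.7 kcal/mol in electronic energy between the minima at the two ends of the path at B3LYP-D3(BJ)/def2-SVP in the gas phase. Next stands a reaction energy of 8.6 kcal/mol in electronic energy between the minima at the two ends of the path at B3LYP/def2-SVP//B3LYP-D3(BJ)/def2-SVP in the gas phase. After that comes a reaction energy of 5.8 kcal/mol in electronic energy between the minima at the two ends of the path at M06-2X/def2-TZVP//B3LYP-D3(BJ)/def2-SVP in the gas phase. The series closes with a reaction energy of 2.3 kcal/mol in electronic energy between the minima at the two ends of the path at ωB97M-V/def2-TZVP//B3LYP-D3(BJ)/def2-SVP in the gas phase.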